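`CC(=O)OC[C:3]([C:7](C)=[CH2:8])=[N+:6]=[N-:1]`

Study notes on this step, for later. Start with the reactant as drawn. C3 carries the diazo unit, with N6 bonded to it and N1 at the terminus, and it also carries a methylene group bearing the acetate ester. Next door, C7 holds a methyl group and is double-bonded to C8, a methylene end. C3 has no hydrogen on it, and C8 has two. The formal charges sit on the nitrogens: plus on N6, minus on N1. Read along the chain, the atoms run N1, N6, C3, C7, C8, so the two ends of that chain are N1 and C8.

The step as drawn: `CC(=O)OC[C:3]([C:7](C)=[CH2:8])=[N+:6]=[N-:1]>>CC(=O)OC[C:3]1=[C:7](C)[CH2:8][N:1]=[N:6]1`

The step drawn here, read from left to right, is a 1,5-electrocyclisation of a vinyldiazo compound to a 3H-pyrazole.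

C8-N1 forms. C7-C3 rises to a double bond, and C8-C7 and C3-N6 each drop to a single bond. The ring in the drawn product has five atoms. The methyl group stays on C7 and the ester side chain stays on C3. The drawn product carries no formal charges.

Conventions for these notes: what follows is electronic energy at B3LYP-D3(BJ)/def2-SVP in the gas phase wherever nothing else is named, with each barrier counted from the minimum at the reactant end of the path. Also, by bond order is meant the Wiberg bond order in the IAO basis. Along the path the bonds change in one stage.

So what does the path look like from the reactant end? How high does it go? The calculation finds a barrier in electronic energy above the minimum at the reactant end of the path at B3LYP-D3(BJ)/def2-SVP in the gas phase that comes to 23.3 kcal/mol. Beside it stands a barrier in electronic energy above the minimum at the reactant end of the path at ωB97M-V/def2-TZVP//B3LYP-D3(BJ)/def2-SVP in the gas phase that comes to 24.2 kcal/mol.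

Where does the transition state lie? The transition state comes at 41% of the stretch of the path in which the bonds change.

How far has the bond change come at that point? Judged by how far the bond change has come at the transition state, 39% (under 40% early, over 60% late), the transition state is early; the per cent of the stretch says where it lies on the way, which is another measure.

And where does the new bond between C8 and N1 reach the middle of its change? C8-N1 reaches half of its change at 49% of the stretch of the path in which the bonds change.

Now look at C8 and N1 themselves. 51% into the stretch of the path in which the bonds change, the electronic energy at B3LYP-D3(BJ)/def2-SVP in the gas phase stands at 22.3 kcal/mol above the minimum at the reactant end of the path; C8-N1 is 2.10 Å long (bond order 0.56).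

Then the same pair of atoms again, C8 and N1. 96% into that stretch the energy stands at -2.9 kcal/mol; C8-N1 is 1.61 Å long (bond order 0.95).

The point at 96% of that stretch is not the path's end: its energy stands 7.3 kcal/mol above the minimum at the product end of the path. The step comes out with a -10.2 kcal/mol reaction energy in electronic energy between the minima at the two ends of the path at B3LYP-D3(BJ)/def2-SVP in the gas phase.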